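`C[C@@:3]12CC[C@@H:9]([CH:1]=[N:6]1)[N:5]=[N:8]2>>C[C:3]1=[N:6][CH:1]=[CH:9]CC1.[N:5]#[N:8]`

`C[C@:3]12[C@@H](C(N)=O)C[C@H:9]([CH:1]=[N:6]1)[N:5]=[N:8]2>>C[C:3]1=[N:6][CH:1]=[CH:9]C[C@@H]1C(N)=O.[N:5]#[N:8]`

Read from left to right, both reactions drawn here are of one class: each is a retro-Diels-Alder loss of dinitrogen from the bridged adduct of an azine and an alkene or allene.

A single change separates the hydrogen member from the carbamoyl member: a hydrogen atom on one ring carbon of the hydrogen member is replaced by a carbamoyl group. Each reactant is a bicyclic molecule with two bridgehead carbons, C3, which carries a methyl group, and C9, which carries a hydrogen atom. Three bridges join them: N8 and N5, linked by a double bond; N6 and C1, linked by a double bond; and a chain of two carbons. In both members, C3-N8 and N5-C9 break, and no bond forms between atoms that were apart. C3-N6 rises to a double bond, C9-C1 rises to a double bond, and C1-N6 drops to a single bond. N5 and N8 end up as dinitrogen, joined by a triple bond. The carbamoyl group stands in the chain of two carbons, on the carbon bonded directly to C3, and so next to an atom that loses a bond. The other product of each member is a six-membered ring holding one nitrogen atom, and it keeps the methyl group and, in the carbamoyl member, the carbamoyl group.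

A barrier means, for both members, the height above the reactant at its lowest located minimum; a gap is called only where it is larger than 1.0 kcal/mol; each structure is optimised at B3LYP-D3(BJ)/def2-SVP, and the harmonic frequencies are computed on it at the same level; all barriers here come from one level, B3LYP-D3(BJ)/def2-SVP, in the gas phase; a zero-point-corrected energy holds the electronic energy and the zero-point energy of the harmonic vibrations.

For the hydrogen member the barrier in electronic energy is 7.1 kcal/mol, for the carbamoyl member it is 8.3 kcal/mol; between the two lies a gap of 1.2 kcal/mol, the hydrogen member being the lower.

The hydrogen member comes to a barrier of 5.3 kcal/mol in the zero-point-corrected energy, the carbamoyl member to one of 6.4 kcal/mol: the two lie 1.1 kcal/mol apart, and the hydrogen member has the lower barrier.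

From electronic energy to the zero-point-corrected energy the hydrogen member's barrier moves by -1.8 kcal/mol and the carbamoyl member's by -1.9 kcal/mol: the gap (the carbamoyl member's barrier less the hydrogen member's) goes from +1.2 kcal/mol to +1.1 kcal/mol and so moves by 0.1 kcal/mol.

Among 416 counted pairs that 385 reactions of the class form, the median size of a barrier's move is 1.9 kcal/mol, that of a gap's move 0.1 kcal/mol; 0.1 kcal/mol or less is the move of eight gaps in ten; of the 71 pairs whose gap is called in electronic energy, the order in the zero-point-corrected energy is the same in 59, the reverse in none and too close to call in 12; the class's count takes in this pair too.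

When a further pair of the class is taken up, carry the gap over from electronic energy to the zero-point-corrected energy unchanged and allow 0.1 kcal/mol, which covers eight cases of ten; a single barrier is another matter: its median move, 1.9 kcal/mol, is at least twice the gap's, 0.1 kcal/mol; these numbers leave aside how near the harmonic treatment comes to the truth.

For this pair the gap's move is 0.1 kcal/mol: within the 0.1 kcal/mol that covers eight cases of ten; the hydrogen member has the lower barrier in electronic energy and in the zero-point-corrected energy alike: the order holds.

How often such an estimate holds was counted on some computed cases of the class; for further cases it may hold less often.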